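What could the forecaster see, and what could it not? It had the structures, the bonds that change, the level, the medium and the question; it had no number from the calculation. The reaction as drawn is `CCOC(=O)/[CH:7]=[CH:10]/C.FC(F)(F)[C:3](=[O:9])[O:2][OH:1]>>CCOC(=O)[C@@H:7]1[C@@H:10](C)[O:1]1.FC(F)(F)[C:3]([OH:9])=[O:2]`. As drawn, from left to right, this step is an epoxidation of an alkene by a peracid (the Prilezhaev reaction). Partner A is `C/[CH:10]=[CH:7]/C(=O)OCC`, which bears C7 and C10, and partner B is `[O:9]=[C:3]([O:2][OH:1])C(F)(F)F`, which bears O1, O2, C3, H1 and O9.

The drawing fixes a good deal. C10-O1, C7-O1 and H1-O9 form, while O1-H1 and O1-O2 break. The ester group stands on C7, the methyl group on C10, and the trifluoromethyl group on C3. The drawing does not fix everything. How high is the barrier, how long are the new bonds at the saddle point, and how far has the change gone there? Those three questions need answers before anything can be judged.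

The forecaster reasoned that the ester group on C7 would make the alkene a poor nucleophile and raise the barrier. The methyl group on C10 should compensate in part. The trifluoromethyl group should make O1 more electrophilic and lower the barrier. The forecaster concluded that the peracid would keep the step feasible despite the deactivated alkene. It mistook C10 for the more electron-rich end of the alkene, which in this unsaturated ester is the α carbon, C7. The forecaster expected both new carbon-oxygen bonds to be still long, with C10-O1 somewhat shorter than C7-O1. The deactivated alkene should shift the transition state later, and the electrophilic peracid should pull it back. The forecaster concluded that the transition state would be early.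

Each of these claims can now be tested, and the first test needs an energy scale. Unless something else is named, an energy here is an electronic energy at ωB97M-V/def2-TZVP on geometries from B3LYP-D3(BJ)/def2-SVP in the gas phase and a barrier is counted from the separated molecules. Before the barrier, what does the whole step come to? The balance is a -50.5 kcal/mol reaction energy in electronic energy between the separate, relaxed molecules of the two sides at ωB97M-V/def2-TZVP//B3LYP-D3(BJ)/def2-SVP in the gas phase. That figure says where the step ends and leaves open what it costs to get going. Which partner pays for the deformation at the saddle point? The electronic distortion energy of partner B at B3LYP-D3(BJ)/def2-SVP in the gas phase, 24.4 kcal/mol, is larger than that of partner A, 2.6 kcal/mol. The parts of the cost can be laid out side by side. The 2.6 kcal/mol of electronic energy to distort partner A, the 24.4 kcal/mol of electronic energy to distort partner B and the electronic interaction energy of -20.1 kcal/mol between them add up to the barrier of 6.9 kcal/mol in electronic energy above the separated molecules at B3LYP-D3(BJ)/def2-SVP in the gas phase. That is one method's figure, and a sceptic asks for a second. Then comes a barrier that comes to 18.8 kcal/mol in electronic energy above the separated molecules at ωB97M-V/def2-TZVP//B3LYP-D3(BJ)/def2-SVP in the gas phase. The blind forecast of 14.5 kcal/mol for the barrier in electronic energy above the separated molecules at ωB97M-V/def2-TZVP//B3LYP-D3(BJ)/def2-SVP in the gas phase proved 4.3 kcal/mol too low.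

A height leaves the geometry open. One more question on the partners comes first: which pair of frontier orbitals lies closer in energy? The gap from the HOMO of partner A to the LUMO of partner B at B3LYP-D3(BJ)/def2-SVP, 5.7 eV, is smaller than the gap from the HOMO of partner B to the LUMO of partner A at B3LYP-D3(BJ)/def2-SVP, 7.5 eV.

C10-O1 and C7-O1 are the next thing to check, one at a time. The optimised structure has C10-O1 at 2.05 Å at the transition state, and the forecast of 2.02 Å for C10-O1 proved 0.03 Å too short, which counts as a hit. For the second new bond it has C7-O1 at 2.12 Å, and the forecast of 2.18 Å for C7-O1 proved 0.06 Å too long, which counts as a hit. Set against each other, C10-O1 at the transition state, 2.05 Å, is shorter than C7-O1, 2.12 Å.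

What happens meanwhile to the bonds that break? One of them runs from O1-O2 at 1.43 Å at the reactant end of the path to O1-O2 at 1.82 Å at the transition state. The other runs from O1-H1 at 0.99 Å at the reactant end of the path to O1-H1 at 1.00 Å at the transition state.

Lengths alone cannot say how far a bond has come, so a second measure is needed. The bond orders are of Wiberg's kind, in the IAO basis and the charges are IAO charges, at B3LYP-D3(BJ)/def2-SVP. Has charge moved between the partners by this point? Partner A has given up 0.33 e of charge at the transition state, and partner B has taken up 0.33 e of charge at the transition state. Does the path break into parts? The path has a single stage. And what of the proton? Along the path H1-O9 and O1-H1 change together.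

Now bond by bond. The bond order of C10-O1 at the transition state, 0.30, and that of C7-O1, 0.28, are about the same. C10-O1 has covered 33% of the way to its product bond order at the transition state, and C7-O1 has covered 31% of the way to its product bond order. O1-O2 has covered 46% of the way to its product bond order. H1-O9 has covered 14% of the way to its product bond order, and O1-H1 has covered 1% of the way to its product bond order. On average the several forming and breaking bonds stand at 25% of their change in bond order. The structure also carries a synchronicity of 0.65 at the transition state. The blind forecast that the transition state would be early holds: the saddle point is early.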